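The bonds to be made and broken stand in the drawing `N#C[C@H:5]([C:2]#[CH:7])[OH:3]>>N#C[CH:5]=[C:2]=[CH:7][OH:3]`: O3-C7 forms and O3-C5 breaks. Sorted by what happens to the bonds, this step stands with steps that start from one molecule, from two public data sets, recomputed alike, in which likewise a carbon-oxygen bond forms, a carbon-oxygen bond breaks, a carbon-carbon single bond becomes a double bond and a carbon-carbon triple bond becomes a double bond. Membership goes by the changing bonds and by which of them share an atom, not by what else the molecule bears; the largest member has 8 non-hydrogen atoms. In the reactant, C5 carries four different groups: the hydroxyl group through O3, a cyano group, one hydrogen and an ethynyl group through C2; the drawing specifies its configuration. The ethynyl group is terminal: C2 is triply bonded to C7, and C7 bears one hydrogen. C2 bears no hydrogen, its neighbours being C5 and C7. O3 carries its own hydrogen and, as drawn, has C5 as its one carbon neighbour. The oxygen leaves C5 and attaches at C7, the terminal carbon of the alkyne, with C2 lying between the two carbons. C2-C7 drops to a double bond and C5-C2 rises to a double bond in the same step. At the saddle point, the reacting atoms O3, C5, C2 and C7 form a ring of four atoms. The product is an open-chain allene with C2 at its centre, double-bonded to C5 and C7: C5 now bears the cyano group and one hydrogen, C7 one hydrogen and the hydroxyl group. Gas phase, electronic energies, barriers from the minimum at the reactant end of the path; the geometries come from B3LYP-D3(BJ)/def2-SVP. At B3LYP-D3(BJ)/def2-SVP this step's barrier is 67.3 kcal/mol, at ωB97M-V/def2-TZVP 68.2 kcal/mol: a move by +0.9 kcal/mol. The 34 steps of its class computed alike show +0.1 kcal/mol in the median for that change, eight of ten between -0.8 kcal/mol and +3.0 kcal/mol: this step lies inside that span. The class's median move is small, +0.1 kcal/mol, so it is the allowance that counts; for a next step computed alike expect the barrier at ωB97M-V/def2-TZVP within 2.9 kcal/mol of its barrier at B3LYP-D3(BJ)/def2-SVP plus the class's median: in the class itself that held for eight of ten or more of the steps. Left as it stands, this step's 67.3 kcal/mol at B3LYP-D3(BJ)/def2-SVP lies 0.9 kcal/mol from its barrier at ωB97M-V/def2-TZVP; the class's median added gives a sum of 67.4 kcal/mol, 0.8 kcal/mol away: within the allowance. The 34 steps counted include this step.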